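The forecaster reasoned at once from the four-membered ring of the left-hand structure. The step as drawn is `CCO[C@H:8]1[C:9](=O)[CH:1]=[C:6]1Cl>>CCO/[CH:8]=[C:6](\Cl)[CH:1]=[C:9]=O`. As drawn, from left to right, this step is an electrocyclic ring opening of a cyclobutenone to a vinylketene.

In the reactant the ring runs from C8 through C9, C1 and C6 back to C8. C9 bears the carbonyl oxygen, C8 bears the ethoxy group and a hydrogen, C6 bears the chlorine and C1 bears a hydrogen. C1 and C6 share the double bond of the ring. In the product the chain is open: C9-C8 breaks, C9-C1 rises to a double bond, C6-C8 rises to a double bond and C1-C6 drops to a single bond. C9 is then the central carbon of the ketene, and the ethoxy group and the chlorine remain on C8 and C6.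

The forecaster reasoned that the opening of the ring should lead to a conjugated ketene at lower energy. The forecaster argued that the carbonyl at C9 should ease the opening, since the forming ketene should be low in energy. The ethoxy group was thought to end on the side away from the ketene chain, and the forecaster pictured its oxygen rotating outward. An outward-turning oxygen lone pair should mix with the breaking bond as it becomes a pi bond, and that mixing should stabilize the transition state. The chlorine on C6 would be largely a spectator. The forecaster concluded that the barrier should be well below that of a simple cyclobutene. The forecaster expected C9-C8 to be stretched considerably at the transition state, and it thought the help of the oxygen should keep that stretch slightly shorter. The forecaster judged that a product at lower energy and a partly cleaved bond should make the transition state central.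

Now the calculation. For the energies, barriers are counted from the reactant at its lowest located minimum; unless something else is named they are given in electronic energy, in the gas phase, at ωB97M-V/def2-TZVP//B3LYP-D3(BJ)/def2-SVP. The climb over the step comes out as a barrier of 23.2 kcal/mol in electronic energy above the reactant at its lowest located minimum at ωB97M-V/def2-TZVP//B3LYP-D3(BJ)/def2-SVP in the gas phase. The blind forecast of 24.0 kcal/mol for the barrier in electronic energy above the reactant at its lowest located minimum at ωB97M-V/def2-TZVP//B3LYP-D3(BJ)/def2-SVP in the gas phase was 0.8 kcal/mol too high, which counts as a hit. The balance of the whole step is a reaction energy of -1.5 kcal/mol in electronic energy between the separate, relaxed molecules of the two sides at ωB97M-V/def2-TZVP//B3LYP-D3(BJ)/def2-SVP in the gas phase. The saddle point carries a single imaginary frequency of 517i cm-1.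

Attention then goes to the bond that breaks. The optimised path has a C9-C8 distance of 1.58 Å at the reactant end of the path and a C9-C8 distance of 2.09 Å at the transition state. The forecast of 2.08 Å for C9-C8 was 0.01 Å too short, which counts as a hit.

Bond orders and charges describe the same passage. For these quantities, the charges are IAO charges and the bond orders are of Wiberg's kind, in the IAO basis, at B3LYP-D3(BJ)/def2-SVP. The carbonyl carbon appears as C9 with a charge of 0.35 e at the reactant end of the path and C9 with a charge of 0.36 e at the transition state. The carbon bearing the ethoxy group appears as C8 with a charge of 0.04 e at the reactant end of the path and C8 with a charge of -0.01 e at the transition state. At the saddle point the breaking bond keeps a C9-C8 bond order of 0.39. The neighbouring bonds show a C9-C1 bond order of 1.34, a C6-C8 bond order of 1.27 and a C1-C6 bond order of 1.37. C9-C8 stands at 57% of its change in bond order. Along the path the bonds change in one stage. On where the saddle point lies along the path, the blind forecast that the transition state would be central holds: the saddle point is central.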